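In `[BH3-:5][NH3+:1].c1ccc([C:3](C2CC2)=[O:8])cc1>>[BH2:5][NH2:1].c1ccc([C@@H:3](C2CC2)[OH:8])cc1`, the bonds to be made are H1-O8 and H5-C3, and the bonds to be broken are H1-N1 and B5-H5. The step drawn here, read from left to right, is a transfer of two hydrogens from an amine borane to a carbonyl group. The amine borane is a molecule of two heavy atoms, N1 and B5, joined by a single bond. Each of these atoms bears three hydrogens; N1 is drawn with a positive formal charge and B5 with a negative one. H1 is one of the three hydrogens on N1, and H5 is one of the three on B5. The other two hydrogens on each atom stay where they are drawn. The partner is a ketone. Its carbonyl carbon C3 is double-bonded to O8 and bears two further groups, a phenyl ring of six carbons and a cyclopropyl ring of three carbons, each attached through a ring carbon. C3 bears no hydrogen as drawn, and O8 has C3 as its sole neighbour. Neither ring takes part in the bonds that change. H5 passes from B5 to C3, and H1 passes from N1 to O8. C3-O8 drops to a single bond in the same step. The new alcohol has a hydroxyl group at O8, and C3 now bears the former H5, O8 and both rings, drawn with a defined configuration. In the other product, B5 and N1 remain bonded to each other; each bears two hydrogens and neither carries a formal charge.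

On geometries from B3LYP-D3(BJ)/def2-SVP throughout: electronic energies in the gas phase, with barriers from the separated molecules. 6.9 kcal/mol at M06-2X/def2-TZVP, 8.7 kcal/mol at ωB97M-V/def2-TZVP: this step's barrier moves by +1.8 kcal/mol between the two. For that change the class's median is +2.1 kcal/mol over 41 steps computed alike; eight of ten lie between +1.7 kcal/mol and +2.3 kcal/mol; this step lies inside that span. A next step of this class computed alike: its barrier at M06-2X/def2-TZVP plus the class's median, give or take 0.4 kcal/mol, is what to expect at ωB97M-V/def2-TZVP: it held in eight of ten or more of these steps. On this step itself 6.9 kcal/mol with the median added gives 9.0 kcal/mol, 0.3 kcal/mol from the 8.7 kcal/mol at ωB97M-V/def2-TZVP: within that allowance; without the median added the miss is 1.8 kcal/mol; this step is one of the 41 steps counted.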